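Take the reaction as drawn: `c1([N+]([O-])=O)cc2[c:4](C(OCC)=O)[c:5](c([nH]c2cc1)=O)[O-:1].C[CH2:3][Br:9]>>[nH]1c2ccc([N+](=O)[O-])cc2[c:4]([c:5]([O:1][CH2:3]C)c1=O)C(=O)OCC.[Br-:9]`. What sits around the reacting atoms? On the left, O1 carries the negative charge and is bonded to the ring atom C5. C5 has two neighbours in that ring: C4, which bears the ethyl ester group, and a ring carbonyl carbon, which is itself bonded to the ring nitrogen. In the bromoethane, C3 is a methylene carbon that carries a methyl group and Br9. And what do you see change between the two sides? O1-C3 forms and C3-Br9 breaks.

The drawing shows a substitution of halide by an aryloxide.

Now, how high is the barrier of this step? And when you quote that height, which kind of energy do you mean, and from where do you count? Let us fix a convention: the scale is gas-phase electronic energy, from the separate molecules, if nothing else is said. Both energies and geometries were taken from OrbMol v2, a neural network potential. On that convention, the computation returns a barrier of 9.4 kcal/mol, in electronic energy, above the separated molecules. The barrier rests on one starting conformer.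

What happens when you change the kind of energy? Here we go straight to free energy, with one term to explain. The treatment of low modes after Grimme gives each vibration an entropy between that of a harmonic oscillator and that of a free rotor, closer to the rotor the softer the vibration, while zero-point energy and enthalpy stay harmonic. And the effect on this step? The barrier counted from the separated molecules grows by 13.0 kcal/mol when free energy (298 K and 1 atm, Grimme's treatment of low modes) takes the place of electronic energy. You can also quote a barrier of 22.4 kcal/mol, in free energy, above the separate molecules.

Now the other question: from where do you count? Two partners give you two zeros. The electronic barrier is 11.4 kcal/mol higher from the complex of both partners than from the separated molecules. On that second count, this step has a barrier of 20.8 kcal/mol, in electronic energy, above the partners' complex. Switch to free energy on the same count, and you quote a barrier of 21.8 kcal/mol, in free energy, above the partners' complex. The potential was fitted to ωB97M-V/def2-TZVPD.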